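The bonds to be made and broken stand between labelled atoms in `Cc1ccc(/[CH:6]=[CH:2]/[CH2:9][O:3][C:7](C(Cl)(Cl)Cl)=[NH:5])cc1>>Cc1ccc([C@H:6]([CH:2]=[CH2:9])[NH:5][C:7](C(Cl)(Cl)Cl)=[O:3])cc1`: N5-C6 forms and O3-C9 breaks. As drawn, from left to right, this step is a [3,3]-sigmatropic rearrangement of an allylic imidate to an amide (the Overman type).

The reactant `Cc1ccc(/[CH:6]=[CH:2]/[CH2:9][O:3][C:7](=[NH:5])C(Cl)(Cl)Cl)cc1` is an allylic imidate. Its three-carbon allylic unit runs from C6 through C2 to C9, with a carbon-carbon double bond between C6 and C2 that is drawn trans. C6 carries a hydrogen and a para-tolyl group, C2 carries a hydrogen, and C9 is a methylene carbon bonded to O3. O3 is bonded to C7, which carries a trichloromethyl group and a double bond to N5, and N5 bears one hydrogen.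

The product `[CH2:9]=[CH:2][C@H:6]([NH:5][C:7](=[O:3])C(Cl)(Cl)Cl)c1ccc(C)cc1` is an amide in which N5 is bonded to C6 and to C7 and bears one hydrogen, while C7 is a carbonyl carbon with O3 as its oxygen. C6 is a stereocentre, drawn as a single enantiomer, with N5, C2, the para-tolyl group and a hydrogen as its four substituents. C2 and C9 make up a terminal vinyl group.

Between the two drawings, C7-O3 rises to a double bond and N5-C7 drops to a single bond. In the allylic unit, C9-C2 rises to a double bond and C2-C6 drops to a single bond. In the calculation, the reacting atoms form a ring of six atoms at the saddle point, in a chair.

Nothing was optimised in a solvent model: the gas-phase geometries are kept, and the energy in such a model is computed on them as they are; barriers are heights above the reactant at its lowest located minimum; the level is B3LYP-D3(BJ)/def2-SVP throughout, and the kind of energy is electronic. In the gas phase this step's barrier is 28.6 kcal/mol; in a conductor-like polarizable continuum model of toluene it is 27.0 kcal/mol, and the shift is -1.6 kcal/mol. Among the steps counted for the class, 395 in all, the shift of the barrier has -1.0 kcal/mol as its median and -1.7 kcal/mol to -0.2 kcal/mol as the span of eight in ten; this step, itself counted, lies within that span. As for a further step of this class, take 1.0 kcal/mol off its barrier in the gas phase to estimate the one in the conductor-like model of toluene; that estimate has a margin of 0.8 kcal/mol, the farthest that the span runs from its median; no error of a continuum model is in that margin, only the spread of the shift; with 0.8 kcal/mol of margin on 1.0 kcal/mol, eight cases of ten share the sign of the shift, while its size runs from -1.7 kcal/mol to -0.2 kcal/mol. For the step at hand, 28.6 kcal/mol less 1.0 kcal/mol gives 27.6 kcal/mol; the barrier computed in the conductor-like model of toluene is 27.0 kcal/mol; the gap, 0.6 kcal/mol, lies inside the margin; had nothing been taken off, 1.6 kcal/mol would lie between the two.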